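Question: for the ring closure between `C=CC[N+:9](=[CH2:6])[O-:5]` and `[CH2:4]=[CH:3]COC`, how high is the barrier, and what does each change of level do to it?

Answer. The bonds come before anything else. C6-C3 forms and O5-C4 forms; these are the two new bonds, and none of the drawn bonds breaks outright. C6-N9 drops to a single bond, and C3-C4 drops to a single bond. With labels the step is `C=CC[N+:9](=[CH2:6])[O-:5].COC[CH:3]=[CH2:4]>>C=CC[N:9]1[CH2:6][C@@H:3](COC)[CH2:4][O:5]1`. In `C=CC[N+:9](=[CH2:6])[O-:5]` the methylene carbon C6 and the oxide oxygen O5 both sit on the positively charged N9, which also carries an allyl group. In `COC[CH:3]=[CH2:4]` the alkene carbon C3 bears the methoxymethyl group and C4 is the terminal methylene end. C6 joins the substituted carbon C3, and O5 joins C4, so the product `C=CC[N:9]1[CH2:6][C@@H:3](COC)[CH2:4][O:5]1` holds a five-membered ring in which the methoxymethyl group stands on the carbon next to C6. At the saddle point the reacting atoms form a ring of five atoms, and its shape is exo.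

The saddle point and the minima on both sides were optimised at B3LYP-D3(BJ)/def2-SVP in the gas phase; every other level is a single point on those structures. How high is the climb at the geometry's own level? What does each of the other four levels do to it? How much energy is set free on the way to the product?

A convention is needed here: unless something else is named, an energy here is an electronic energy at B3LYP-D3(BJ)/def2-SVP in the gas phase, and a barrier is counted from the separated molecules.

The shifts are taken before the barriers themselves, beginning with the triple-zeta partner of the geometry's own level: set against B3LYP-D3(BJ)/def2-SVP, B3LYP-D3(BJ)/def2-TZVP//B3LYP-D3(BJ)/def2-SVP raises the barrier, counted from the separated molecules, by 4.6 kcal/mol, both in electronic energy in the gas phase. For the next level, set against B3LYP-D3(BJ)/def2-SVP, M06-2X/6-311+G(d,p)//B3LYP-D3(BJ)/def2-SVP raises the barrier, counted from the separated molecules, by 3.6 kcal/mol, both in electronic energy in the gas phase. With the other basis set, set against B3LYP-D3(BJ)/def2-SVP, M06-2X/def2-TZVP//B3LYP-D3(BJ)/def2-SVP raises the barrier, counted from the separated molecules, by 5.6 kcal/mol, both in electronic energy in the gas phase. For the remaining level, set against B3LYP-D3(BJ)/def2-SVP, ωB97X-D/6-311+G(d,p)//B3LYP-D3(BJ)/def2-SVP raises the barrier, counted from the separated molecules, by 4.7 kcal/mol, both in electronic energy in the gas phase.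

Now the barriers, in the same order of levels: keeping the structures of the saddle point and of the minima on both sides as B3LYP-D3(BJ)/def2-SVP gave them, the barrier in electronic energy above the separated molecules in the gas phase is 6.3 kcal/mol at B3LYP-D3(BJ)/def2-SVP, 10.9 kcal/mol at B3LYP-D3(BJ)/def2-TZVP, 9.9 kcal/mol at M06-2X/6-311+G(d,p), 11.9 kcal/mol at M06-2X/def2-TZVP and 11.0 kcal/mol at ωB97X-D/6-311+G(d,p).

The reaction energies stand apart. The calculation finds a -32.4 kcal/mol reaction energy in electronic energy between the separate, relaxed molecules of the two sides at B3LYP-D3(BJ)/def2-SVP in the gas phase. Next comes a -25.9 kcal/mol reaction energy in electronic energy between the separate, relaxed molecules of the two sides at B3LYP-D3(BJ)/def2-TZVP//B3LYP-D3(BJ)/def2-SVP in the gas phase. Then there is a -37.0 kcal/mol reaction energy in electronic energy between the separate, relaxed molecules of the two sides at M06-2X/6-311+G(d,p)//B3LYP-D3(BJ)/def2-SVP in the gas phase. The fourth entry is a -35.2 kcal/mol reaction energy in electronic energy between the separate, relaxed molecules of the two sides at M06-2X/def2-TZVP//B3LYP-D3(BJ)/def2-SVP in the gas phase. The series closes with a -34.9 kcal/mol reaction energy in electronic energy between the separate, relaxed molecules of the two sides at ωB97X-D/6-311+G(d,p)//B3LYP-D3(BJ)/def2-SVP in the gas phase.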